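The forecaster could see two molecules and which bonds change, and nothing of what a calculation would return: no energy, no length, no charge. The step as drawn is `C[C@H:8](C1CCC1)[OH:7].C1C[C:9](=[O:3])C1>>C[C:8](C1CCC1)=[O:7].C1C[CH:9]([OH:3])C1`. The step drawn here, read from left to right, is an uncatalysed transfer of two hydrogens from an alcohol to a carbonyl group. Partner A is `C[C@@H:8]([OH:7])C1CCC1`, which bears O7, H8, H7 and C8, and partner B is `[O:3]=[C:9]1CCC1`, which bears O3 and C9.

What does the drawing settle? On the left of the arrow H8 sits on C8 and H7 sits on O7. On the right the former H8 sits on C9 and the former H7 sits on O3. So H8-C8 breaks and H8-C9 forms, while O7-H7 breaks and H7-O3 forms. C8-O7 rises to a double bond and C9-O3 drops to a single bond. Read from left to right, the alcohol carbon C8 ends as a carbonyl carbon, and the carbonyl carbon C9 ends as an alcohol carbon. C8 carries a methyl group and a cyclobutyl group, and C9 is an atom of a four-membered ring. The drawing holds no metal and no acid.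

What would somebody reason from that alone? The forecaster reasoned that the two hydrogens would have to move in one coupled event, with nothing to assist them. The forecaster thought that the bond at C8 would have to stretch before C9 could accept H8, and it expected the barrier to pay for that stretching. The forecaster judged C8 and C9 to be carbons of a similar nature, and it concluded that the transition state should be central. The forecaster expected both bonds to H8 to be stretched at that point, with H8 closer to C8 than to C9. The forecaster guessed a figure for the barrier and one for each of these two lengths.

How high is the climb? Unless the sentence names something else, read every energy as enthalpy at ωB97M-V/def2-TZVP on geometries from B3LYP-D3(BJ)/def2-SVP in the gas phase and every barrier as measured from the separated molecules. Between the two ends of the step the calculation places a reaction energy that comes to 0.6 kcal/mol between the separate, relaxed molecules of the two sides, in enthalpy at ωB97M-V/def2-TZVP//B3LYP-D3(BJ)/def2-SVP in the gas phase. One figure for the climb is a 19.0 kcal/mol barrier above the separated molecules, in electronic energy at B3LYP-D3(BJ)/def2-SVP in the gas phase. Shared out between the partners, the 44.9 kcal/mol of electronic energy to distort partner A, the 17.6 kcal/mol of electronic energy to distort partner B and the electronic interaction energy of -43.5 kcal/mol between them add up to the barrier of 19.0 kcal/mol in electronic energy above the separated molecules at B3LYP-D3(BJ)/def2-SVP in the gas phase. The figure to judge is a 24.4 kcal/mol barrier above the separated molecules, in enthalpy at ωB97M-V/def2-TZVP//B3LYP-D3(BJ)/def2-SVP in the gas phase. The blind forecast of 40.0 kcal/mol for the barrier in enthalpy above the separated molecules at ωB97M-V/def2-TZVP//B3LYP-D3(BJ)/def2-SVP in the gas phase came out 15.6 kcal/mol too high.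

What moves at the top of that climb? The path runs in one stage, and the transition state carries a single imaginary frequency of 1442i cm-1. Of the stretching of the four forming and breaking bonds in the imaginary mode, H7-O3 makes up 33%, and of the stretching of the four forming and breaking bonds in the imaginary mode, H8-C9 makes up 17%.

Where does H8 stand between C8 and C9? On the C8 side, the calculation has H8-C8 at 1.11 Å at the reactant end of the path and H8-C8 at 1.35 Å at the transition state. The forecast of 1.33 Å for H8-C8 came out 0.02 Å too short, which counts as a hit. On the C9 side, the computed path has H8-C9 at 1.11 Å at the product end of the path and H8-C9 at 1.32 Å at the transition state. The forecast of 1.40 Å for H8-C9 came out 0.08 Å too long, which counts as a hit. H7 stands between O7 and O3 in the same structure, with O7-H7 at 1.17 Å and H7-O3 at 1.21 Å.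

Where does the charge go? The charges are IAO charges and the bond orders are of Wiberg's kind, in the IAO basis, at B3LYP-D3(BJ)/def2-SVP. C8 shows a charge of 0.12 e on C8 at the reactant end of the path and a charge of 0.28 e on C8 at the transition state. C9 shows a charge of 0.40 e on C9 at the reactant end of the path and a charge of 0.27 e on C9 at the transition state. Between the molecules, partner A has given up 0.22 e of charge at the transition state, and partner B has taken up 0.22 e of charge at the transition state.

How far have the bonds come, and what kind of transition state is this? At the hydrogens, the bond order of H8-C8 at the transition state, 0.44, and that of O7-H7, 0.46, are about the same, and the bond order of H8-C9 at the transition state, 0.48, is larger than that of H7-O3, 0.41. The carbon-oxygen bonds stand at a C8-O7 bond order of 1.27 at the transition state and a C9-O3 bond order of 1.32. For H8, H8-C8 has covered 53% of the way to its product bond order, and H8-C9 has covered 51% of the way to its product bond order. H8-C8 and H8-C9 are about equally far along at the transition state. For H7, O7-H7 has covered 47% of the way to its product bond order at the transition state, and H7-O3 has covered 48% of the way to its product bond order. The four forming and breaking bonds have made 50% of their change in bond order on average. The blind forecast that the transition state would be central holds: the transition state is central.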